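`N#C[C:9]#[N+:3][O-:6].COC(=O)[CH:5]=[C:7](C)C`

Reading the drawing as a bench chemist does, a cyano group sits on C9, the carbon of the nitrile oxide, while an ester group sits on C5 and two methyl groups sit on C7, the two carbons of the alkene: `N#C[C:9]#[N+:3][O-:6].COC(=O)[CH:5]=[C:7](C)C>>COC(=O)[C@@H:5]1[O:6][N:3]=[C:9](C#N)[C:7]1(C)C`. The step drawn here, read from left to right, is a 1,3-dipolar cycloaddition of a nitrile oxide to an alkene.

The left side holds two separate molecules. One is the small nitrile oxide, drawn with a triple bond C9-N3, a formal plus charge on N3 and a formal minus charge on O6. The other is the alkene, an unsaturated methyl ester with its double bond C7-C5. The right side holds one neutral molecule, an isoxazoline, whose five-membered ring is made up of C5, O6, N3, C9 and C7.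

Two bonds are new on the product side. C9-C7 forms between the nitrile oxide carbon and the alkene carbon that carries the methyl groups, and O6-C5 forms between the oxygen and the alkene carbon that carries the ester group. No pair of bonded atoms comes fully apart; what is gone is part of two multiple bonds. C7-C5 drops to a single bond, and C9-N3 is a double bond in the ring. The two formal charges are gone as well. With C9-C7 in place, C7 carries four carbons, and C5 is drawn as a stereocentre with one configuration given.

Throughout this class two molecules become one; energies, geometries and harmonic frequencies alike come from B3LYP-D3(BJ)/def2-SVP, gas phase; for both reaction energies the reactant side's energy is taken off the product side's: a difference between the separate, relaxed molecules of the two sides. A correction of +3.3 kcal/mol leads from this step's reaction energy of -35.7 kcal/mol in electronic energy to -32.4 kcal/mol with zero-point energy. The correction is a change in zero-point energy, the energy that every vibration keeps even at absolute zero: where two molecules join, part of their translation and rotation turns into new vibrations, which add to the product side's zero-point energy. Across all classes, over 22,029 computed steps in which two molecules become one (none larger than 28 non-hydrogen atoms), the middle one of the corrections is +4.5 kcal/mol; four in five stay between +3.4 kcal/mol and +5.6 kcal/mol; a step of an unknown class can go by this: add 4.5 kcal/mol to its electronic reaction energy, give or take 1.1 kcal/mol. That count is mostly of cycloadditions, though, and a whole class of any kind can lie outside its margin. For the 1,539 steps counted in this class alone the correction has a median of +3.8 kcal/mol and spans +3.0 kcal/mol to +4.6 kcal/mol in four cases of five; the step told here stands inside that range. With the class known, add 3.8 kcal/mol to a further step's electronic reaction energy to get the one with zero-point energy, with a margin of 0.8 kcal/mol, that range's farthest reach from its median; what the margin covers is the correction's spread, not the error of a reaction energy. On this step, by the count of molecules alone, -35.7 kcal/mol plus 4.5 kcal/mol gives -31.2 kcal/mol, 1.2 kcal/mol from the computed -32.4 kcal/mol: outside the count's margin of 1.1 kcal/mol. The class's rule, worked likewise: -35.7 kcal/mol plus 3.8 kcal/mol gives -31.9 kcal/mol, 0.5 kcal/mol from the computed -32.4 kcal/mol, inside the class's margin of 0.8 kcal/mol; the nearer estimate is the class's. B3LYP-D3(BJ)/def2-SVP puts this step's electronic reaction energy too high: on the same geometries ωB97M-V/def2-TZVP gives -47.6 kcal/mol.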